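Student: In `C#[C:5][C@@H:8](C)[NH:3][C:9](C)=O>>[H]/[N:3]=[CH:8]/C.C#[C:5][C:9](C)=O`, do C9-C5 have to be made and C8-C5 and N3-C9 have to be broken, and what becomes of C8-N3?

Tutor: In this step a carbon-carbon bond forms, a carbon-carbon bond breaks, a carbon-nitrogen bond breaks and a carbon-nitrogen single bond becomes a double bond; the steps of its class, steps that start from one molecule, taken from two public data sets and computed anew, all share this pattern of bonds between the same elements. The sorting looks at the changing bonds and at which of them share an atom, at nothing beyond in the molecule; the members hold up to 10 non-hydrogen atoms.

Yes: in the same step C9-C5 forms, C8-C5 and N3-C9 break, and C8-N3 rises to a double bond. The reactant is a secondary amide with a terminal alkyne. Its nitrogen, N3, bears one hydrogen and stands between the carbonyl carbon C9 and the stereocentre C8. C9 carries the carbonyl oxygen and a methyl group. C8 carries a hydrogen, a methyl group and the ethynyl group, which is attached through C5, the inner carbon of the alkyne. At the saddle point the reacting atoms C9, C5, C8 and N3 form a ring of four atoms. The one molecule gives two. The first product is the imine `[H]/[N:3]=[CH:8]/C`, where C8 now bears a hydrogen, a methyl group and the double bond to N3, and N3 bears one hydrogen beside that double bond. The second is the ketone `C#[C:5][C:9](C)=O`, where the new C9-C5 bond attaches the ethynyl group directly to the carbonyl carbon.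

The geometries come from B3LYP-D3(BJ)/def2-SVP; the barriers, electronic energies in the gas phase, count from the minimum at the reactant end of the path. This step's barrier reads 86.0 kcal/mol at B3LYP/def2-SVP and 83.6 kcal/mol at B3LYP-D3(BJ)/def2-SVP, a move by -2.4 kcal/mol. Eight of ten of the 162 steps of its class computed alike show a move between -1.7 kcal/mol and +0.2 kcal/mol, with a median of -0.6 kcal/mol: this step lies under the lower end of that span. The class's median move, -0.6 kcal/mol, is smaller than the allowance, so it is the allowance that counts; the barrier at B3LYP-D3(BJ)/def2-SVP of a next step computed alike is estimated by its barrier at B3LYP/def2-SVP with the class's median added, give or take 1.1 kcal/mol: in the class itself that held for eight of ten or more of the steps. If nothing is added, this step's barrier at B3LYP/def2-SVP is 2.4 kcal/mol off the one at B3LYP-D3(BJ)/def2-SVP; the sum with the median, 85.4 kcal/mol, is 1.8 kcal/mol off, outside the allowance. This step belongs to the 162 steps counted.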